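`CC(C)[C:4]1=[C:7](C)[CH2:9][S:2](=O)(=O)[CH2:8]1`

C8-S2 and C9-S2 are the two bonds to be broken, and no new pair of atoms gets joined, in `CC(C)[C:4]1=[C:7](C)[CH2:9][S:2](=O)(=O)[CH2:8]1>>CC(C)[C:4]([C:7](C)=[CH2:9])=[CH2:8].O=[S:2]=O`. The step drawn here, read from left to right, is a cheletropic loss of sulfur dioxide from a 3-sulfolene to a diene.

The starting material is a five-membered ring of one sulfur atom and four carbon atoms, a cyclic sulfone with one double bond in the ring. S2 is the sulfone sulfur, with two oxygens on it, and it is held in the ring by the methylene carbons C8 and C9. C4 and C7 are the two ends of the ring double bond. C4 carries an isopropyl group and C7 a methyl group, so the two halves of the ring differ: C8 is attached to the isopropyl-bearing carbon and C9 to the methyl-bearing one.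

The product side has two separate molecules. One is an open-chain diene whose four-carbon backbone runs C8, C4, C7, C9. The other is sulfur dioxide, in which S2 has no bond to carbon left. With C8-S2 and C9-S2 gone, the two methylene carbons are the end carbons of the diene. C8-C4 rises to a double bond. C7-C9 rises to a double bond. C4-C7 drops to a single bond, and it links the two new double bonds.

The class is one in which one molecule becomes two; for both reaction energies the reactant side's energy is taken off the product side's: a difference between the separate, relaxed molecules of the two sides; geometries, harmonic frequencies and energies are all computed at B3LYP-D3(BJ)/def2-SVP in the gas phase; 298.15 K, every species an ideal gas at 1 atm. A correction of -15.7 kcal/mol leads from this step's reaction energy of 12.6 kcal/mol in electronic energy to -3.1 kcal/mol in free energy. The entropy term alone comes to -13.2 kcal/mol: two molecules move and turn freely where one did, and what was vibration is now free motion; the rest of the correction, -2.5 kcal/mol, is zero-point energy and thermal enthalpy. Whatever the class, over 8,144 computed steps in which one molecule becomes two, the largest with 24 non-hydrogen atoms, the middle one of the corrections is -15.1 kcal/mol; four in five stay between -17.1 kcal/mol and -13.3 kcal/mol; for a step whose class is not counted, that gives: electronic reaction energy less 15.1 kcal/mol, margin 2.0 kcal/mol. That margin comes from the steps counted, most of which lose a small molecule, and does not hold for every class: many steps that split a molecule take off about 18 kcal/mol. Within the class, over 493 counted steps, the correction has its median at -16.5 kcal/mol; -17.4 kcal/mol to -15.9 kcal/mol holds four of five; this step's own correction lies over that range. The reaction energy in free energy of a further step of this class is estimated by its electronic reaction energy less 16.5 kcal/mol, the margin being 0.9 kcal/mol, that range's farthest reach from its median; the two margins come from how far the corrections scatter; the error of the level itself is in neither. On this step, by the count of molecules alone, 12.6 kcal/mol less 15.1 kcal/mol gives -2.5 kcal/mol, 0.6 kcal/mol from the computed -3.1 kcal/mol: inside the count's margin of 2.0 kcal/mol. The class's rule yields 12.6 kcal/mol less 16.5 kcal/mol, that is -3.9 kcal/mol, and leaves 0.8 kcal/mol to the computed -3.1 kcal/mol: inside the class's margin of 0.9 kcal/mol; on this step the rule by the count of molecules is the closer of the two; a step beyond the end of the class's range that lies nearer the median can still lie inside the class's margin, which is that range's longer side. Oxidised sulfur needs a larger basis than def2-SVP. B3LYP-D3(BJ)/def2-SVP puts this step's electronic reaction energy too low: on the same geometries ωB97M-V/def2-TZVP gives +21.1 kcal/mol. In free energy that makes +5.4 kcal/mol, which is uphill, not downhill.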